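Two new carbon-carbon bonds have to be made in `C/[N+:8]([CH2-:4])=[CH:6]/C#N.CC[C:9]#[CH:2]>>CC[C:9]1=[CH:2][CH2:4][N:8](C)[C@H:6]1C#N`: C6-C9 and C4-C2. As drawn, nothing has to be broken outright. C9-C2 starts as a triple bond and drops to a double bond, and C6-N8 drops from a double bond to a single bond. The molecule on the left is `[CH2-:4]/[N+:8](C)=[CH:6]\C#N`, and its reacting carbons are C4 and C6, both joined to N8. The other molecule is `[CH:2]#[C:9]CC`, a terminal alkyne with a four-carbon chain, and its reacting carbons are C9 and C2. The product is `CCC1=CCN(C)[C@H]1C#N`. As drawn, from left to right, this step is a 1,3-dipolar cycloaddition of an azomethine ylide to an alkyne.

Take the left-hand molecule atom by atom. N8 carries a methyl group and the formal positive charge. C4 is a methylene end, with two hydrogens and the formal negative charge. C6 is tied to N8 by the drawn double bond, and it carries one hydrogen and a cyano group. The two carbons on either side of N8 are therefore different: C4 bears only hydrogens, while C6 bears the cyano group.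

The alkyne has two different ends as well. C2 is the terminal carbon and carries one hydrogen. C9 is the inner carbon and carries an ethyl group.

The labels say which end meets which. The cyano-bearing C6 is joined to the ethyl-bearing C9, and the methylene end C4 is joined to the hydrogen-bearing C2.

Now read the product around its ring, which has five atoms: C9, C2, C4, N8 and C6. C9 still has its ethyl group and is double-bonded to C2, which still has its hydrogen. C4 is now a ring methylene between C2 and N8. N8 keeps its methyl group and is a neutral ring nitrogen, and no formal charge remains anywhere in the product. C6 is a ring carbon between N8 and C9, with its hydrogen and its cyano group, and it is drawn as a stereocentre of defined configuration. The ethyl group and the cyano group thus stand on neighbouring ring atoms, C9 and C6.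

Counted from the complex of the two partners, the energies are electronic, at B3LYP-D3(BJ)/def2-SVP in the gas phase; how far a bond has come is measured by the share made of its change in Wiberg bond order from end to end of the path. The barrier comes to 7.5 kcal/mol, the reaction energy to -66.8 kcal/mol. The saddle point has C6-C9 at 2.57 Å (bond order 0.19) and C4-C2 at 2.30 Å (bond order 0.28). The 123 steps of its class, computed alike, have a median of 21% for how far the two forming bonds have come at the saddle point, and eight of ten lie between 15% and 23%; here it is 23% on the mean: this step lies at the upper edge of that span, within a point of its end. Cut in two at their median reaction energy, -67.2 kcal/mol, these steps part so: the more downhill half has its saddle points at a median of 19%, the other half at 22%: in this class the bonds have come less far at the saddle points of the more downhill steps; this step is of the less downhill half. From class to class: of the 87 classes computed alike, the third whose median reaction energies are the most downhill (-107.9 kcal/mol to -31.5 kcal/mol) has its classes' saddle points at a median of 27%, the middle third 39%, the third at the uphill end (-9.5 kcal/mol to +39.7 kcal/mol) 51%; this step's class, at -67.2 kcal/mol, is of the first third; for related steps textbooks know this direction, the more downhill the earlier the saddle point, as the Hammond postulate. A next step of this step's class has 6 points to allow for around the class's median: eight of ten or more of its steps keep within that; less far the more downhill that next step is.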